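The bonds to be made and broken are read from the reaction as drawn, `C/[N+:9]([O-:5])=[CH:7]/c1ccc(Cl)cc1.C/[CH:4]=[CH:6]/[N+](=O)[O-]>>C[N:9]1[O:5][C@H:6]([N+](=O)[O-])[C@@H:4](C)[C@@H:7]1c1ccc(Cl)cc1`. As drawn, from left to right, this step is a 1,3-dipolar cycloaddition of a nitrone to an alkene.

Which bonds are new? Two bonds form, C7-C4 and O5-C6. Each joins an atom of the nitrone to an atom of the alkene: C7 and O5 belong to the nitrone, C4 and C6 to the alkene. No bond breaks outright, and every pair of atoms joined in the reactants stays joined in the product.

Which bonds change in kind? C7-N9 drops to a single bond. C4-C6 drops to a single bond. N9 and O5 are joined by a single bond as drawn on both sides of the arrow. In the nitrone, N9 carries a formal plus charge and O5 a formal minus charge; in the product, these two atoms carry no formal charge.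

What does the nitrone bear at its reacting atoms? Its three reacting atoms run O5, N9, C7. N9 bears a methyl group as well as O5 and C7. C7 bears one hydrogen and a para-chlorophenyl group, whose benzene ring is bonded directly to C7 and has its chlorine at the para position.

What does the alkene bear? C4 bears one hydrogen and a methyl group. C6 bears one hydrogen and a nitro group, joined through the nitrogen of that group. The nitro group takes no part in the bonds that form, and it is drawn the same way on both sides.

Which end meets which? C7, the carbon with the para-chlorophenyl group, bonds to C4, the carbon with the methyl group. O5 bonds to C6, the carbon with the nitro group. The product holds a five-membered ring, which runs N9, O5, C6, C4, C7 and back to N9. The methyl group stays on N9, and C4, C6 and C7 each have one hydrogen and one group, with a defined configuration drawn at all three.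

What shape do the reacting atoms take at the saddle point? This saddle point is exo, and there C7, C4, C6, O5 and N9 form a ring of five atoms.

How far a bond has come means the share that it has made of its change in Wiberg bond order between the path's two ends; energies are electronic, at B3LYP-D3(BJ)/def2-SVP, in the gas phase, counted from the complex of the two partners. 21.3 kcal/mol is the barrier, -10.0 kcal/mol the reaction energy. At the saddle point C7-C4 measures 2.05 Å (bond order 0.48) and O5-C6 measures 2.05 Å (bond order 0.38). The 415 steps of its class, computed alike, have a median of 39% for how far the two forming bonds have come at the saddle point, and eight of ten lie between 30% and 42%; here it is 44% on the mean: this step lies over the upper end of that span. Up to a reaction energy of -20.9 kcal/mol, their median, these steps make up the more downhill half, with saddle points at a median of 37%; the other half at 41%: in this class the bonds have come less far at the saddle points of the more downhill steps; this step is of the less downhill half. Its class beside two others computed alike, in the order of their median reaction energies; each gives that median and the median of how far the bonds have come at the saddle points: a 1,3-dipolar cycloaddition of a nitrile sulfide to an alkene, 410 steps: -33.6 kcal/mol, 27%; this step's class, 415 steps: -20.9 kcal/mol, 39%; a Diels-Alder reaction of an azine with an alkene, 210 steps: -7.0 kcal/mol, 42%. At the more reliable ωB97M-V/def2-TZVP the median reaction energy for the 1,3-dipolar cycloaddition of a nitrile sulfide to an alkene would be about -44 kcal/mol in place of -33.6 kcal/mol. At ωB97M-V/def2-TZVP the median reaction energy for the Diels-Alder reaction of an azine with an alkene would be about -13 kcal/mol in place of -7.0 kcal/mol.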